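`c1ccc(-c2nc3c(nc(-c4ccccc4)[n:3][c:1]3[NH:5][C:6](c3ccc[o:4]3)=[O:2])s2)cc1`

Your question was brief: how much energy does it cost to turn C6-N5 in this molecule? Begin at the outer phenyl ring and walk inward along the drawing. That ring hangs on the thiazole carbon between the sulfur and the nitrogen, and the thiazole shares an edge with a pyrimidine. The pyrimidine carries a further phenyl ring on the carbon beside N3. Next to N3 sits the ring carbon C1, and from C1 the path leaves the ring system at N5. N5 holds H5 and C6, while C6 holds O2 and a furan ring, bonded through the furan carbon next to O4. The bond C6-N5 is the axis, and the groups on each side of it turn against each other. The motion is a rotation around the bond from carbon to nitrogen in an N-aryl amide. Keep that picture in mind for the figures below. Behind geometries and energies stands a neural network potential named OrbMol v2.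

The forecaster worked blind, with a note on the starting form, the drawing and the kind of step, and no number. It reasoned that the barrier came mainly from breaking the donation of the N5 lone pair into the carbonyl. It placed C1 on the side of O2 in the starting form, which left H5 toward the furan for a weak contact with O4. It judged that the electron-poor fused rings pulled on the lone pair and that the furan competed with N5 in donating to the carbonyl, and both effects weakened the partial double bond. It added that lone pairs on the ring nitrogens repelled O2 and destabilised the flat starting form. At the saddle point, it reasoned, the lone pair could turn toward the electron-poor ring for some compensation, while the lost contact pushed the other way. It settled on a barrier a little below that of typical secondary amides in the gas phase, with the axis stretching as single-bond character took over.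

Now read what the calculation found. C1 and H5 trade places: C1 is on the side of O2 at the start, H5 at the end. The dihedral angle O2-C6-N5-C1 passes from about 0° at the start to -99° in the transition state and to about -145° at the end. The torsion O2-C6-N5-H5 goes from about 180° through 114° at the transition state to about 15°. At the saddle point C1 and H5 straddle the carbonyl plane and lean away from O2.

Bond lengths come next. C6-N5 passes from 1.39 Å at the start to 1.44 Å in the transition structure and to 1.40 Å at the end. The guess for the axis at the transition state, 1.43 Å, ended up 0.01 Å too short. C6-O2 passes from 1.21 Å at the start to 1.20 Å at the saddle point and to 1.21 Å at the end. The contact from the forecast is the next thing to read. The distance H5···O4 goes from 2.2 Å through 2.8 Å in the transition state to 3.8 Å. The tilt about N5-C1, counted from flat, is about 5° at the start, about 15° in the transition structure and about 0° at the end.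

Here is the answer to your question. The measure is gas-phase electronic energy, from the first minimum, save where noted. The turn takes a climb of 9.0 kcal/mol in electronic energy to the saddle point, and the same path carries a barrier of 9.3 kcal/mol in free energy (298 K, one atmosphere, low modes after Grimme). The path started from one starting conformer. Hold the forecast up to that answer: the guess for the barrier in electronic energy, 15.0 kcal/mol, proved 6.0 kcal/mol too high.

Compare the two ends of the path as well. The end minus the start comes to 0.9 kcal/mol in electronic energy, and the two count as level. In free energy at 298 K, end minus start is 1.2 kcal/mol. OrbMol v2 imitates ωB97M-V in def2-TZVPD. At the transition state the total of the bond angles around N5 comes to about 350°; it is 360° at the start and 357° at the end. Just one of the two paths over the top was followed.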